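Only the structures, the bonds that change, the level and the medium were open to the forecaster, and every number of the calculation stayed hidden. The reaction as drawn is `C/[CH:6]=[O+:8]/[O-:2].O=[N+]([O-])/[CH:4]=[CH:1]/C1CC1>>C[C@@H:6]1[O:8][O:2][C@H:4]([N+](=O)[O-])[C@H:1]1C1CC1`. The step drawn here, read from left to right, is a 1,3-dipolar cycloaddition of a carbonyl oxide to an alkene. Partner A is `C/[CH:6]=[O+:8]/[O-:2]`, which bears O2, C6 and O8, and partner B is `O=[N+]([O-])/[CH:4]=[CH:1]/C1CC1`, which bears C1 and C4.

In partner A as drawn, O8 carries the formal positive charge, O2 carries the formal negative charge, and C6 bears a methyl group. In partner B, C1 bears the cyclopropyl group and C4 bears the nitro group. Two bonds form, C6-C1 and O2-C4, while O2 stays bound to O8. C6-O8 and C1-C4 are drawn double on the left and drop to single bonds on the right. The drawn product contains a five-membered ring with two adjacent oxygen atoms.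

The forecaster reasoned that O2 carried the nucleophilic end of the dipole and C6 the electrophilic end. It reasoned that the nitro group would polarize the alkene and leave C1 electron poor. The forecaster thought that neither new bond had an overwhelming electronic reason to run ahead of the other. It expected O2-C4 to be slightly shorter than C6-C1 because it mistakenly thought that oxygen attack on the nitro-bearing carbon should have the better frontier orbital match, though the nitroalkene's larger LUMO coefficient is on C1. Following the same mistake, the forecaster argued that a negatively polarized oxygen should cost little as it approached a carbon supposedly able to pass charge into the nitro group, whereas it is attack at C1, not C4, that lets the charge delocalize into that group. It expected C6-C1 to be the longer bond because it would join two carbons with partial positive character. Both new bonds were expected to remain long at the transition state. The forecaster judged the carbonyl oxide to be a very reactive dipole. It reasoned that counting from the complex of the two partners would remove some of the attraction already gained. The forecaster inferred a figure for the barrier from these two points. The forecaster pictured an early transition state that would resemble the separated partners more than the ring.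

The optimised geometry has C6-C1 measuring 2.37 Å at the transition state. The forecast of 2.30 Å for C6-C1 is 0.07 Å shorter than the calculated value and counts as a hit. The same structure has O2-C4 measuring 2.22 Å. The forecast of 2.15 Å for O2-C4 is 0.07 Å shorter than the calculated value and counts as a hit. The ring of the product has C6-C1 measuring 1.54 Å at the product end of the path and O2-C4 measuring 1.37 Å.

The energies come next. The level is ωB97M-V/def2-TZVP//B3LYP-D3(BJ)/def2-SVP in the gas phase and the energies are given in electronic energy with zero-point energy, unless something else is named; a barrier is counted from the complex of the two partners. The path computed for this step runs through the endo saddle point, though the exo one is lower in energy. Each partner has to give up its relaxed shape on the way to the saddle point: the electronic distortion energy of partner A at B3LYP-D3(BJ)/def2-SVP in the gas phase, 5.5 kcal/mol, and that of partner B, 4.6 kcal/mol, are about the same. Against this distortion stands an electronic interaction energy of -15.7 kcal/mol between the two distorted partners at the transition state at B3LYP-D3(BJ)/def2-SVP in the gas phase. The calculation arrives at a barrier in electronic energy with zero-point energy above the complex of the two partners at ωB97M-V/def2-TZVP//B3LYP-D3(BJ)/def2-SVP in the gas phase that comes to 11.1 kcal/mol. The blind forecast of 8.0 kcal/mol for the barrier in electronic energy with zero-point energy above the complex of the two partners at ωB97M-V/def2-TZVP//B3LYP-D3(BJ)/def2-SVP in the gas phase lies 3.1 kcal/mol under the calculated value. For the complete step, the computed figure is a reaction energy of -50.8 kcal/mol in electronic energy with zero-point energy between the minima at the two ends of the path at ωB97M-V/def2-TZVP//B3LYP-D3(BJ)/def2-SVP in the gas phase.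

The remaining question concerns the bonds themselves at the saddle point. By bond order is meant the Wiberg bond order in the IAO basis, by charge the IAO charge, at B3LYP-D3(BJ)/def2-SVP. The bond order of C6-C1 at the transition state, 0.24, and that of O2-C4, 0.23, are about the same. The two bonds drawn double in the partners stand at a bond order of 1.37 for C6-O8 at the transition state and a bond order of 1.58 for C1-C4. Measured along the path, C6-C1 has made 25% of its change in bond order, and O2-C4 has made 20% of its change in bond order. The two forming bonds have made 23% of their change in bond order on average, with a synchronicity of 0.88 at the transition state. The blind forecast that the transition state would be early holds: the transition state is early.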